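Can you walk me through what happens when these two molecules meet?

Gladly. We start with the drawing, which already tells you a good deal: `CCOC(=O)[N-:8]/[N+:4](C)=[N:3]/C.FC(F)(F)[C:1]#[CH:6]>>CCOC(=O)[N:8]1[N:4](C)[N:3](C)[CH:6]=[C:1]1C(F)(F)F`. Take the chain of three nitrogens on the left and go along it atom by atom. N8 carries the ethyl ester group and a formal negative charge. N4, in the middle, carries a methyl group and a formal positive charge. N3, at the other end of the chain, carries a methyl group of its own and is drawn with a double bond to N4. In the second reactant, C1 carries the trifluoromethyl group, C6 carries a hydrogen, and the two carbons share a triple bond.

Now compare the right-hand side. The product as drawn holds a ring of five atoms, and it carries no formal charges. Going round that ring, you meet N8, N4, N3, C6 and C1, and then N8 again. N3 is now bonded to C6 and N8 to C1, so N3-C6 and N8-C1 are the two new bonds. Each end of the nitrogen chain has found one carbon of the triple bond. N3-N4 drops to a single bond, and C6-C1 is drawn as a double bond in the ring. The ester group stays on N8 and the trifluoromethyl group stays on C1, so these two groups end up on neighbouring ring atoms.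

The step drawn here, read from left to right, is a 1,3-dipolar cycloaddition of an azimine to an alkyne.

The drawing leaves some things open. Does the route run through one stage or several? How high is the top of the climb, and where along the route does it lie? How much energy separates the two ends? For these we turn to the calculation, and two conventions come in. What follows is electronic energy at B3LYP-D3(BJ)/def2-SVP in the gas phase wherever nothing else is named, with each barrier counted from the complex of the two partners. The bond orders are of Wiberg's kind, in the IAO basis and the charges are IAO charges.

Begin with the route as a whole: the path has a single stage.

Now keep your eye on two pairs of atoms, N3 with C6 and N8 with C1, the pairs that the drawing told us to watch. At 1% of the stretch of the path in which the bonds change the electronic energy at B3LYP-D3(BJ)/def2-SVP in the gas phase is 5.7 kcal/mol above the complex of the two partners, with N3-C6 at 2.55 Å (bond order 0.07), N8-C1 at 2.71 Å (0.05).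

Next, the top of the climb. How high is it? The calculation finds a barrier in electronic energy above the complex of the two partners at B3LYP-D3(BJ)/def2-SVP in the gas phase that comes to 11.5 kcal/mol. Right beside it stands a barrier in electronic energy above the complex of the two partners at ωB97M-V/def2-TZVP//B3LYP-D3(BJ)/def2-SVP in the gas phase that comes to 14.3 kcal/mol.

And where does that top lie? The transition state lies at 43% of the stretch of the path in which the bonds change. Judged by how far the bond changes have come, the transition state is early.

Now go beyond the transition state and return to the same two pairs of atoms. What do N3-C6 and N8-C1 look like there? At 73% of the stretch of the path in which the bonds change the electronic energy at B3LYP-D3(BJ)/def2-SVP in the gas phase is 3.2 kcal/mol below the complex of the two partners, with N3-C6 at 1.69 Å (bond order 0.84), N8-C1 at 1.97 Å (0.60). At 73% of that stretch the path is not yet at its end: the energy there lies 55.3 kcal/mol above the minimum at the product end of the path. The whole step comes to a reaction energy of -58.5 kcal/mol in electronic energy between the minima at the two ends of the path at B3LYP-D3(BJ)/def2-SVP in the gas phase.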